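`COC(=O)O[C:5]1=[C:1](C#N)[C@@H:3]2O[C@H:9]1[CH:4]=[CH:7]2`

A methyl carbonate on C5 and a cyano group on C1 sit right next to the two reacting bridgehead carbons, C9 and C3, in the step as drawn: `COC(=O)O[C:5]1=[C:1](C#N)[C@@H:3]2O[C@H:9]1[CH:4]=[CH:7]2>>COC(=O)O[c:5]1[c:1](C#N)[cH:3]o[cH:9]1.[CH:7]#[CH:4]`. As drawn, from left to right, this step is a retro-Diels-Alder loss of an alkyne from a 7-oxanorbornadiene to a furan. The left side is one bicycle. Its bridgeheads C3 and C9 each carry one hydrogen, and three bridges join them: a single oxygen, the pair C1 and C5 with a double bond between them, and the pair C4 and C7 with a double bond between them. C4 and C7 carry one hydrogen each and no other group. The right side is two molecules. One is the substituted furan, a five-membered ring of C5, C1, C3, the oxygen and C9. The other is acetylene, made of C4 and C7. Two bonds break: C3-C7 and C9-C4. No atoms that were apart on the left are joined on the right. In the furan, written with alternating bonds, C3-C1 rises to a double bond, C5-C9 rises to a double bond, and C1-C5 drops to a single bond. In acetylene, C4-C7 rises to a triple bond. By reaction energy is meant the difference between the separate, relaxed molecules of the two sides; the energies are electronic, in the gas phase; the geometries come from B3LYP-D3(BJ)/def2-SVP and stay the same at both levels. From M06-2X/def2-TZVP to ωB97M-V/def2-TZVP this step's reaction energy goes from 16.4 kcal/mol to 20.3 kcal/mol, a shift of +3.9 kcal/mol. Within the class, over 242 counted steps, the median shift is +4.5 kcal/mol and eight of ten fall between +3.7 kcal/mol and +5.5 kcal/mol; among those counted, this step lies inside that span. With a further step of this class in hand, its reaction energy at M06-2X/def2-TZVP plus 4.5 kcal/mol stands for the one at ωB97M-V/def2-TZVP, give or take 1.0 kcal/mol, as far as that span reaches from the median; the margin is on the shift between the two levels alone, not on how accurate either level is. Worked on this step, 16.4 kcal/mol plus 4.5 kcal/mol makes 20.9 kcal/mol, where ωB97M-V/def2-TZVP gives 20.3 kcal/mol; the two values lie 0.6 kcal/mol apart, inside the margin.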